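Faced with `c1ccc(cc1CNc1nn[n:6]c2c(cccc21)C(N)=O)F.[CH3:2][Cl:9]>>c12c(nn[n+:6](c1c(ccc2)C(N)=O)[CH3:2])NCc1cccc(F)c1.[Cl-:9]`, the forecaster reasoned that two neutral partners would turn into a cation and an anion. The drawing shows a substitution of halide by a pyridine-type ring nitrogen. As drawn, the new bond N6-C2 forms, C2-Cl9 breaks, and chloride leaves while N6 carries the positive charge.

The forecaster expected that growing separation of charge to be costly with nothing nearby to stabilise it. The forecaster judged N6 to be a poor nucleophile on its own. The forecaster thought its in-plane lone pair had high s character and sat in an electron-poor ring beside another ring nitrogen. Some help should come from the benzylamino group, whose donation was expected to reach N6 through the conjugated ring path. The large polarisable ring system should spread the positive charge. The forecaster judged that the carboxamide group would give up a contact with N6 and offer one to the departing chloride, and it reasoned that these effects would roughly cancel. The forecaster expected C2-Cl9 to be stretched beyond its normal length at the transition state. The forming bond N6-C2 should be longer than the final bond and should be well developed there.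

A neural network potential named OrbMol v2 supplied geometries and energies. Values are gas-phase free energy (298 K, 1 atm, low modes treated after Grimme), counted from the complex of both partners, where nothing else is named. The two partners face a barrier of 44.5 kcal/mol. The blind guess of 31.0 kcal/mol for the barrier came out 13.5 kcal/mol too low. The path started from one initial conformer.

Now for the shape of the saddle point. Charges and Wiberg bond orders are from GFN2-xTB. The calculation returns N6-C2-Cl9 at 170° at the saddle. The bonding in that structure shows an N6-C2 bond order of 0.50 at the saddle point and a C2-Cl9 bond order of 0.39.

Turning to the bond that breaks, the reactant shows C2-Cl9 at 1.79 Å at the path's reactant end and the saddle point shows C2-Cl9 at 2.42 Å in the transition state. The guess of 2.38 Å for C2-Cl9 came out 0.04 Å too short.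

The new bond comes next: the product has N6-C2 of length 1.47 Å at the path's product end and the saddle point has N6-C2 at 1.88 Å at the saddle. The forecast of 1.95 Å for N6-C2 ended up 0.07 Å too long. The potential approximates ωB97M-V/def2-TZVPD.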